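A: The forecaster saw the structures, the bonds that change, the level and the medium, and it saw no number of the calculation. The step as drawn is `COc1cccc([S@@:8](=[O:3])[S:1][CH3:4])c1>>COc1cccc([S:8][OH:3])c1.[S:1]=[CH2:4]`

B: What can anyone read off that drawing?

A: S8 carries the ring with its methoxy group, the oxygen O3 and the sulfur S1. S1 carries the methyl carbon C4, and H4 is one of the three hydrogens on C4. On the product side the former H4 stands on O3, and O3 is joined to S8 by a single bond. H4-C4 breaks, H4-O3 forms and S1-S8 breaks. C4-S1 rises to a double bond, and the drawing gives two separate products.

A: The step drawn here, read from left to right, is a syn elimination of a thiosulfinate over five centres, giving a thiocarbonyl compound and a sulfenic acid.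

B: What did the forecaster make of the barrier?

A: The forecaster reasoned that the sulfur-sulfur bond was weak and that stretching it should cost little. The forecaster judged the hydrogen transfer to be the costly part, since it mistakenly took H4 to stand on an unactivated methyl group, though the adjacent sulfur somewhat activates that group. The forecaster inferred its barrier from those two costs.

B: And the geometry of the saddle point?

A: The forecaster reasoned that a hydrogen moving from carbon to oxygen should be past the midpoint toward oxygen there. The forecaster pictured the sulfur-sulfur bond as stretched but not yet broken. The forecaster concluded that the making and breaking of bonds should both be incomplete and that the transition state should be central.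

B: Then to the calculation. Start with the hydrogen. Where does it stand?

A: The carbon side opens with an H4-C4 distance of 1.10 Å at the reactant end of the path, and the oxygen side closes with an H4-O3 distance of 0.99 Å at the product end of the path. The optimised structure between them has an H4-C4 distance of 1.42 Å at the transition state and an H4-O3 distance of 1.19 Å. The forecast of 1.28 Å for H4-O3 turned out 0.09 Å too long, which counts as a hit.

B: And the sulfur-sulfur bond?

A: The calculation starts from an S1-S8 distance of 2.21 Å at the reactant end of the path and arrives at an S1-S8 distance of 2.60 Å at the transition state. The forecast of 2.60 Å for S1-S8 turned out exactly right, which counts as a hit.

B: What about the torsion around C4-S1?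

A: The saddle structure carries an angle H4-C4-S1-S8 of -4° at the transition state.

B: Now the energy. How high is the climb?

A: For the energies, the setting, unless another is named: electronic energy, M06-2X/def2-TZVP//B3LYP-D3(BJ)/def2-SVP, the gas phase, with a barrier measured from the minimum at the reactant end of the path. The calculation arrives at a barrier that comes to 27.8 kcal/mol above the minimum at the reactant end of the path, in electronic energy at M06-2X/def2-TZVP//B3LYP-D3(BJ)/def2-SVP in the gas phase. The blind forecast of 32.0 kcal/mol for the barrier in electronic energy above the minimum at the reactant end of the path at M06-2X/def2-TZVP//B3LYP-D3(BJ)/def2-SVP in the gas phase turned out 4.2 kcal/mol too high.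

B: And the gap between the two ends?

A: Here the path shows a 22.0 kcal/mol reaction energy between the minima at the two ends of the path, in electronic energy at M06-2X/def2-TZVP//B3LYP-D3(BJ)/def2-SVP in the gas phase.

B: Charges next. Where do they stand on the reacting atoms?

A: From here on, bond orders are Wiberg bond orders in the IAO basis and charges are IAO charges, at B3LYP-D3(BJ)/def2-SVP. The oxygen O3 has a charge of -0.81 e on O3 at the reactant end of the path, and the calculation then gives a charge of -0.64 e on O3 at the transition state. For its neighbour S8 the pair is a charge of 0.97 e on S8 at the reactant end of the path and a charge of 0.70 e on S8 at the transition state. The migrating H4 shows a charge of 0.16 e on H4 at the reactant end of the path and a charge of 0.25 e on H4 at the transition state. On the other fragment, C4 has a charge of -0.47 e on C4 at the reactant end of the path and a charge of -0.52 e on C4 at the transition state. Its partner S1 has a charge of -0.07 e on S1 at the reactant end of the path and a charge of 0.00 e on S1 at the transition state.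

B: What do the bond orders say about the saddle structure?

A: The hydrogen sits between a bond order of 0.49 for H4-O3 and a bond order of 0.40 for H4-C4. The sulfur-sulfur link has a bond order of 0.39 for S1-S8, and the carbon-sulfur link has a bond order of 1.42 for C4-S1. The bond order of H4-C4 at the transition state, 0.40, and that of S1-S8, 0.39, are about the same.

B: How do those bonds move along the path?

A: Along the path the bonds change in one stage. Along the path H4-C4 and H4-O3 change together.

B: How far has each one come?

A: H4-O3 has covered 60% of the way to its product bond order at the transition state. H4-C4 has covered 62% of the way to its product bond order. S1-S8 has covered 58% of the way to its product bond order. On average the three forming and breaking bonds stand at 60% of their change in bond order. At the transition state, H4-O3, H4-C4 and S1-S8 are about equally far along, with a synchronicity of 0.98 at the transition state.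

B: And the look of the transition state as a whole?

A: The blind forecast that the transition state would be central holds: this is a central transition state.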